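`C[S@:1]([CH2:7][CH:6]=[CH2:8])=[N:3]S(=O)(=O)C(F)(F)F`

A: When people quote "the barrier" for this sulfur-to-nitrogen shift, which number do they mean?

B: Begin with the groups around the reacting atoms. Sulfur S1 carries a methyl group, a double bond to N3, and an allyl chain attached through its methylene carbon C7. N3 carries the trifluoromethylsulfonyl group. At the other end of the allyl chain, C6 and the terminal carbon C8 share the double bond. The reaction as drawn is `C[S@:1]([CH2:7][CH:6]=[CH2:8])=[N:3]S(=O)(=O)C(F)(F)F>>C[S:1][N:3](S(=O)(=O)C(F)(F)F)[CH2:8][CH:6]=[CH2:7]`. Reading across the arrow, C7-S1 breaks and C8-N3 forms. S1-N3 and C8-C6 drop to single bonds and C6-C7 rises to a double bond. The step drawn here, read from left to right, is a [2,3] rearrangement of an allyl sulfilimine to an N-allyl sulfenamide.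

How high is the saddle point between these two structures? Does that height depend on the kind of energy quoted, and on the place it is counted from? To begin, unless something else is named, barriers are counted from the reactant at its lowest located minimum and given in electronic energy, in the gas phase, at ωB97M-V/def2-TZVP//B3LYP-D3(BJ)/def2-SVP. On that convention, the step has a 21.3 kcal/mol barrier at ωB97M-V/def2-TZVP//B3LYP-D3(BJ)/def2-SVP in the gas phase, in electronic energy, above the reactant at its lowest located minimum.

Now walk through the kinds of energy, one at a time. The next stop is a 20.7 kcal/mol barrier at ωB97M-V/def2-TZVP//B3LYP-D3(BJ)/def2-SVP in the gas phase, in electronic energy with zero-point energy, above the reactant at its lowest located minimum. Then comes a 20.4 kcal/mol barrier at ωB97M-V/def2-TZVP//B3LYP-D3(BJ)/def2-SVP in the gas phase, in enthalpy, above the reactant at its lowest located minimum. Beside these stands a 21.1 kcal/mol barrier at ωB97M-V/def2-TZVP//B3LYP-D3(BJ)/def2-SVP in the gas phase, in free energy (harmonic, 1 atm), above the reactant at its lowest located minimum.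

The treatment of low modes after Grimme gives each vibration an entropy between that of a harmonic oscillator and that of a free rotor, closer to the rotor the softer the vibration, while zero-point energy and enthalpy stay harmonic. With that treatment, the step has a 21.1 kcal/mol barrier at ωB97M-V/def2-TZVP//B3LYP-D3(BJ)/def2-SVP in the gas phase, in free energy (low modes after Grimme, 1 atm), above the reactant at its lowest located minimum.

The standard state is the remaining setting, and it brings a 21.1 kcal/mol barrier at ωB97M-V/def2-TZVP//B3LYP-D3(BJ)/def2-SVP in the gas phase, in free energy (harmonic, 1 M), above the reactant at its lowest located minimum. Beside it stands a 21.1 kcal/mol barrier at ωB97M-V/def2-TZVP//B3LYP-D3(BJ)/def2-SVP in the gas phase, in free energy (low modes after Grimme, 1 M), above the reactant at its lowest located minimum.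

From where is the barrier counted? The path has a reactant end of its own, and the count from there is a 21.3 kcal/mol barrier at ωB97M-V/def2-TZVP//B3LYP-D3(BJ)/def2-SVP in the gas phase, in electronic energy, above the minimum at the reactant end of the path.

Where does the step lead? The step has a -16.1 kcal/mol reaction energy at ωB97M-V/def2-TZVP//B3LYP-D3(BJ)/def2-SVP in the gas phase, in electronic energy, between the minima at the two ends of the path. The calculation also finds a -23.5 kcal/mol reaction energy at B3LYP-D3(BJ)/def2-SVP in the gas phase, in electronic energy, between the minima at the two ends of the path.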